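Let us name the bonds on the reaction as we draw it, `C=C/[CH:9]=[N+:3](/C)[O-:4].N#C/[CH:2]=[CH:7]/C#N>>C=C[C@@H:9]1[N:3](C)[O:4][C@@H:7](C#N)[C@@H:2]1C#N`: C9-C2 forms and O4-C7 forms. Those are the two new bonds on the board. On the left, C9 carries the vinyl group and is drawn doubly bonded to N3. N3 bears the positive charge, a methyl group and O4, and O4 bears the negative charge. In the second molecule, C2 and C7 are joined by a double bond, and each of them carries a cyano group. On the way to the product, C9-N3 drops to a single bond and C2-C7 drops to a single bond. In the drawn product, C9, N3, O4, C7 and C2 stand in a ring of five atoms, and the formal charges are gone.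

As drawn, from left to right, this step is a 1,3-dipolar cycloaddition of a nitrone to an alkene.

Now to the saddle point between the two sides. It and the minima on both sides were optimised at B3LYP-D3(BJ)/def2-SVP in the gas phase, and each other level we bring in is a single point on those geometries. How high is the barrier at the geometry's own level? How far does that number differ from level to level? Energies are given in electronic energy at B3LYP-D3(BJ)/def2-SVP in the gas phase and a barrier is counted from the separated molecules, unless something else is named. At the geometry's own level, the calculation finds a 5.8 kcal/mol barrier at B3LYP-D3(BJ)/def2-SVP in the gas phase, in electronic energy, above the separated molecules.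

Taking the other levels one functional after another, we open with a 15.5 kcal/mol barrier at B3LYP/def2-SVP//B3LYP-D3(BJ)/def2-SVP in the gas phase, in electronic energy, above the separated molecules. Another functional comes next, with a 7.9 kcal/mol barrier at PBE0-D3(BJ)/def2-TZVP//B3LYP-D3(BJ)/def2-SVP in the gas phase, in electronic energy, above the separated molecules. The last functional on our board comes with three basis sets. With the basis set we already know, we write down a 6.0 kcal/mol barrier at ωB97X-D/def2-SVP//B3LYP-D3(BJ)/def2-SVP in the gas phase, in electronic energy, above the separated molecules. Its second basis set brings a 9.7 kcal/mol barrier at ωB97X-D/6-311+G(d,p)//B3LYP-D3(BJ)/def2-SVP in the gas phase, in electronic energy, above the separated molecules. Its third brings an 11.6 kcal/mol barrier at ωB97X-D/def2-TZVP//B3LYP-D3(BJ)/def2-SVP in the gas phase, in electronic energy, above the separated molecules.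

Now the reaction energies. The geometry's own level gives a -16.6 kcal/mol reaction energy at B3LYP-D3(BJ)/def2-SVP in the gas phase, in electronic energy, between the separate, relaxed molecules of the two sides. In the same order as before, we open with a -7.9 kcal/mol reaction energy at B3LYP/def2-SVP//B3LYP-D3(BJ)/def2-SVP in the gas phase, in electronic energy, between the separate, relaxed molecules of the two sides. The second functional gives a -19.7 kcal/mol reaction energy at PBE0-D3(BJ)/def2-TZVP//B3LYP-D3(BJ)/def2-SVP in the gas phase, in electronic energy, between the separate, relaxed molecules of the two sides. Then come the three basis sets, starting with a -25.8 kcal/mol reaction energy at ωB97X-D/def2-SVP//B3LYP-D3(BJ)/def2-SVP in the gas phase, in electronic energy, between the separate, relaxed molecules of the two sides. The next entry is a -21.2 kcal/mol reaction energy at ωB97X-D/6-311+G(d,p)//B3LYP-D3(BJ)/def2-SVP in the gas phase, in electronic energy, between the separate, relaxed molecules of the two sides. The board closes this list with a -19.8 kcal/mol reaction energy at ωB97X-D/def2-TZVP//B3LYP-D3(BJ)/def2-SVP in the gas phase, in electronic energy, between the separate, relaxed molecules of the two sides.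

Back to the barrier, and now we set each level beside the geometry's own. What does the dispersion term do on this saddle point? At B3LYP-D3(BJ)/def2-SVP, in electronic energy, the D3(BJ) dispersion term lowers the barrier, counted from the separated molecules, by 9.7 kcal/mol. And the second functional? Set against B3LYP-D3(BJ)/def2-SVP, PBE0-D3(BJ)/def2-TZVP//B3LYP-D3(BJ)/def2-SVP raises the barrier, counted from the separated molecules, by 2.1 kcal/mol; both barriers are in electronic energy in the gas phase. Then we take the three basis sets in the order we wrote them. Set against B3LYP-D3(BJ)/def2-SVP, ωB97X-D/def2-SVP//B3LYP-D3(BJ)/def2-SVP moves the barrier, counted from the separated molecules, by 0.2 kcal/mol: the two values count as about the same; both barriers are in electronic energy in the gas phase. For the second of them, set against B3LYP-D3(BJ)/def2-SVP, ωB97X-D/6-311+G(d,p)//B3LYP-D3(BJ)/def2-SVP raises the barrier, counted from the separated molecules, by 3.9 kcal/mol; both barriers are in electronic energy in the gas phase. For the third, set against B3LYP-D3(BJ)/def2-SVP, ωB97X-D/def2-TZVP//B3LYP-D3(BJ)/def2-SVP raises the barrier, counted from the separated molecules, by 5.8 kcal/mol; both barriers are in electronic energy in the gas phase.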